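`C[C@@:2]1(C(F)(F)F)[CH2:4][O:1][C:3]1=O`

Question: what becomes of the bonds C2-C3 and C4-O1 in `C[C@@:2]1(C(F)(F)F)[CH2:4][O:1][C:3]1=O>>C[C:2](C(F)(F)F)=[CH2:4].O=[C:3]=[O:1]`?

The step drawn here, read from left to right, is a loss of carbon dioxide from a beta-lactone ([2+2] cycloreversion to an alkene).

Answer: C2-C3 and C4-O1 break, and no new bond joins two atoms that stand apart in the reactant. The reactant `C[C@@:2]1(C(F)(F)F)[CH2:4][O:1][C:3]1=O` has a four-membered ring of C2, C4, O1 and C3. C3 is the carbonyl carbon, with its doubly bonded oxygen outside the ring. O1 is the ring oxygen, between C3 and C4. C4 is a methylene carbon. C2 carries a methyl group and a trifluoromethyl group and is the one stereocentre as drawn. The two breaks cut the ring into two fragments, the alkene `C[C:2](C(F)(F)F)=[CH2:4]` and carbon dioxide `O=[C:3]=[O:1]`. C2-C4 rises to a double bond, with C4 as the methylene end of the alkene. O1-C3 rises to a double bond, and C3 then carries two double bonds to oxygen. The alkene has no stereocentre.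

Each barrier stands above the reactant at its lowest located minimum; all barriers rest on electronic energies from B3LYP-D3(BJ)/def2-SVP; every structure stays as optimised in the gas phase; a solvent model changes the energy alone. For this step the calculation gives a barrier of 40.2 kcal/mol in the gas phase and of 39.4 kcal/mol in a conductor-like polarizable continuum model of acetonitrile: the change of medium shifts the barrier by -0.8 kcal/mol. In the class as counted, 172 steps, the median shift of the barrier is -4.1 kcal/mol; eight of ten lie between -6.8 kcal/mol and -0.6 kcal/mol; this step belongs to those counted and lies within that span. With a further step of the class in view, the barrier in the conductor-like model of acetonitrile is estimated as the one in the gas phase less 4.1 kcal/mol, in most cases within 3.5 kcal/mol, the span's greatest distance from the median; the margin tells how well the one medium's barrier can stand in for the other's, nothing on the continuum model's accuracy; more than half of the median shift is margin here (3.5 kcal/mol of 4.1 kcal/mol): the direction carries to a further step, the size much less so. Taking this step as the case, 40.2 kcal/mol less 4.1 kcal/mol is 36.1 kcal/mol; computed in the conductor-like model of acetonitrile, the barrier is 39.4 kcal/mol; the two lie 3.3 kcal/mol apart, inside the margin; had nothing been taken off, only 0.8 kcal/mol would lie between the two: this step is served better without the rule.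

How often such an estimate holds was counted on some computed cases of the class; for further cases it may hold less often.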